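I start with the groups on the reacting atoms in `C/[N:9]=[N+:6](\C)[N-:7]C(=O)C(F)(F)F.C=CC[CH:2]=[CH2:3]>>C=CC[C@H:2]1[N:7](C(=O)C(F)(F)F)[N:6](C)[N:9](C)[CH2:3]1`. N7 carries the trifluoroacetyl group and a formal minus charge. N6 stands in the middle of the nitrogen chain, with a methyl group and a formal plus charge. N9 carries a methyl group and is double-bonded to N6. On the other partner, C2 carries the allyl group and C3 is a bare methylene end. The double bond at the far end of the allyl group stays as drawn.

The step drawn here, read from left to right, is a 1,3-dipolar cycloaddition of an azimine to an alkene.

Now the bonds. Two bonds form: N9-C3 and N7-C2. N9-N6 drops to a single bond. C3-C2 drops to a single bond. The product holds a ring of five atoms: C2, N7, N6, N9 and C3. At the saddle point the reacting atoms form a ring of five atoms, and this saddle point is the exo one, with allyl as the reference group.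

I fix the structures next. The saddle point and the minima on both sides were optimised at B3LYP-D3(BJ)/def2-SVP. Every other level is a single point on those structures. Three questions are open. What does each other level do to the barrier? What is the barrier at each level? What is the reaction energy at each?

The level is B3LYP-D3(BJ)/def2-SVP in the gas phase and the energies are given in electronic energy, unless something else is named; a barrier is counted from the separated molecules.

I take the shifts one level at a time. I begin with the same basis set and the name closest to the geometry's own. Going from B3LYP-D3(BJ)/def2-SVP to B3LYP/def2-SVP//B3LYP-D3(BJ)/def2-SVP, in electronic energy in the gas phase, raises the barrier, counted from the separated molecules, by 11.3 kcal/mol. Now I keep the functional and change the basis set. Going from B3LYP-D3(BJ)/def2-SVP to B3LYP-D3(BJ)/6-31G(d)//B3LYP-D3(BJ)/def2-SVP, in electronic energy in the gas phase, moves the barrier, counted from the separated molecules, by 0.7 kcal/mol, which counts as about the same. Back on the original basis set, I take two other functionals. Going from B3LYP-D3(BJ)/def2-SVP to PBE0-D3(BJ)/def2-SVP//B3LYP-D3(BJ)/def2-SVP, in electronic energy in the gas phase, moves the barrier, counted from the separated molecules, by 0.4 kcal/mol, which counts as about the same. Going from B3LYP-D3(BJ)/def2-SVP to ωB97X-D/def2-SVP//B3LYP-D3(BJ)/def2-SVP, in electronic energy in the gas phase, raises the barrier, counted from the separated molecules, by 3.3 kcal/mol. One level remains, and it differs in functional and basis set alike. Going from B3LYP-D3(BJ)/def2-SVP to M06-2X/6-311+G(d,p)//B3LYP-D3(BJ)/def2-SVP, in electronic energy in the gas phase, raises the barrier, counted from the separated molecules, by 6.0 kcal/mol.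

Now the barriers themselves, in the same sequence. My anchor is a 4.1 kcal/mol barrier in electronic energy above the separated molecules at B3LYP-D3(BJ)/def2-SVP in the gas phase. The first single point gives a 15.3 kcal/mol barrier in electronic energy above the separated molecules at B3LYP/def2-SVP//B3LYP-D3(BJ)/def2-SVP in the gas phase. Beside it I write a 3.4 kcal/mol barrier in electronic energy above the separated molecules at B3LYP-D3(BJ)/6-31G(d)//B3LYP-D3(BJ)/def2-SVP in the gas phase. The next entry is a 3.6 kcal/mol barrier in electronic energy above the separated molecules at PBE0-D3(BJ)/def2-SVP//B3LYP-D3(BJ)/def2-SVP in the gas phase. Then I note a 7.3 kcal/mol barrier in electronic energy above the separated molecules at ωB97X-D/def2-SVP//B3LYP-D3(BJ)/def2-SVP in the gas phase. The calculation closes this series with a 10.1 kcal/mol barrier in electronic energy above the separated molecules at M06-2X/6-311+G(d,p)//B3LYP-D3(BJ)/def2-SVP in the gas phase.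

The third question remains. It compares the product with the two starting molecules, each relaxed on its own. I keep the same sequence. The anchor here is a -44.1 kcal/mol reaction energy in electronic energy between the separate, relaxed molecules of the two sides at B3LYP-D3(BJ)/def2-SVP in the gas phase. I set down a -34.9 kcal/mol reaction energy in electronic energy between the separate, relaxed molecules of the two sides at B3LYP/def2-SVP//B3LYP-D3(BJ)/def2-SVP in the gas phase. Next stands a -43.2 kcal/mol reaction energy in electronic energy between the separate, relaxed molecules of the two sides at B3LYP-D3(BJ)/6-31G(d)//B3LYP-D3(BJ)/def2-SVP in the gas phase. The two other functionals on the original basis set come next. One carries a -52.2 kcal/mol reaction energy in electronic energy between the separate, relaxed molecules of the two sides at PBE0-D3(BJ)/def2-SVP//B3LYP-D3(BJ)/def2-SVP in the gas phase. The other carries a -52.7 kcal/mol reaction energy in electronic energy between the separate, relaxed molecules of the two sides at ωB97X-D/def2-SVP//B3LYP-D3(BJ)/def2-SVP in the gas phase. I finish with a -46.5 kcal/mol reaction energy in electronic energy between the separate, relaxed molecules of the two sides at M06-2X/6-311+G(d,p)//B3LYP-D3(BJ)/def2-SVP in the gas phase.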